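Exam question: follow the reaction `C[O:7][C:4](C)(C)/[N:8]=[CH:5]/O>>C[O:7][CH:5](O)[N:8]=[C:4](C)C` from the reactant end of its path to the product end, and give its barrier.

The answer begins with the ring of four atoms in which the bonds change: C4, N8, C5 and O7. In the reactant, O7 carries a methyl group and is bonded to C4. C4 also carries two methyl groups and N8, and N8 is joined by a double bond to C5, which bears a hydroxyl group and one hydrogen. In the product, O7 is bonded to C5, the hydroxyl group is still on C5, and N8 is joined by a double bond to C4, which keeps its two methyl groups. N8 stands between C4 and C5 in both structures. As drawn, C4 starts with four single bonds and C5 ends with four single bonds.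

Four bonds of the ring change. C5-O7 forms and C4-O7 breaks. C5-N8 drops to a single bond, and C4-N8 rises to a double bond. So the methoxy group moves from C4 to C5, and no other group changes its carbon.

Energies and bond orders now carry the account. Barriers are counted from the minimum at the reactant end of the path; unless something else is named they are given in electronic energy, in the gas phase, at B3LYP-D3(BJ)/def2-SVP. Throughout, by bond order is meant the Wiberg bond order in the IAO basis, by charge the IAO charge.

The atom to watch is O7, with its two neighbours in the ring, C4 and C5. 4% into the stretch of the path in which the bonds change, the electronic energy at B3LYP-D3(BJ)/def2-SVP in the gas phase stands at 27.5 kcal/mol above the minimum at the reactant end of the path; C5-O7 is 2.31 Å long (bond order 0.05), C4-O7 is 1.55 Å long (0.85).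

Where does the transition state lie? The transition state comes at 50% of the stretch of the path in which the bonds change.

How far have the bond changes come there? Judged by how far the bond changes have come, the transition state is central.

How high is the barrier? The calculation gives a barrier of 53.0 kcal/mol in electronic energy above the minimum at the reactant end of the path at B3LYP-D3(BJ)/def2-SVP in the gas phase. Beside it stands a barrier of 56.5 kcal/mol in electronic energy above the minimum at the reactant end of the path at ωB97M-V/def2-TZVP//B3LYP-D3(BJ)/def2-SVP in the gas phase. The path has a single stage.

Past the transition state, C5-O7 and C4-O7 are again the bonds to look at. 97% into the stretch of the path in which the bonds change, the electronic energy at B3LYP-D3(BJ)/def2-SVP in the gas phase stands at 28.2 kcal/mol above the minimum at the reactant end of the path; C5-O7 is 1.51 Å long (bond order 0.85), C4-O7 is 2.43 Å long (0.04).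

Here, the point at 97% of that stretch is not the path's end: its energy stands 24.0 kcal/mol above the minimum at the product end of the path. For the whole step the calculation finds a reaction energy in electronic energy between the minima at the two ends of the path at B3LYP-D3(BJ)/def2-SVP in the gas phase that comes to 4.2 kcal/mol.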